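Start with what the forecaster could see, and what it could not. It had the two structures, the list of bonds that change, the level of theory and the medium. It had no energy, no length and no bond order from the calculation. You sit in the same seat for the moment. Here is the reaction as drawn: `C[c:7]1[n:6][n:4][cH:9][n:3][n:10]1.CC(C)(C)[CH:1]=[CH2:8]>>CC(C)(C)[C@H:1]1[C@:7]2(C)[N:6]=[N:4][C@@H:9]([N:3]=[N:10]2)[CH2:8]1`. As drawn, from left to right, this step is a Diels-Alder reaction of an azine with an alkene. Partner A is `C[c:7]1[n:6][n:4][cH:9][n:3][n:10]1`, which bears N3, N4, N6, C7, C9 and N10, and partner B is `[CH2:8]=[CH:1]C(C)(C)C`, which bears C1 and C8.

What can you read off the drawing? The ring of partner A has six atoms, four of them nitrogen, and its two carbons are C7 and C9. C7 carries a methyl group, and C9 carries only hydrogen. In partner B, C1 carries a tert-butyl group and C8 is a bare terminal carbon. Two bonds form, C7-C1 and C9-C8. The drawn product has C1-C8 as a single bond, and N10-N3 and N6-N4 as double bonds.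

What should happen on the way there? The forecaster reasoned that both new bonds would form in one transition state but to different extents. It argued that the methyl group and the tert-butyl group would push C7 and C1 apart. It reasoned that C8 would be the better nucleophilic end of the alkene, and that this would make the lopsided picture stronger. The forecaster therefore expected a long C7-C1 distance and a short C9-C8 distance.

And how high should the barrier be? The forecaster judged that this ring and a plain alkene would react only moderately fast. It thought the alkyl group would help a little, and it thought the contact between the two substituted carbons would cost some of that back. The forecaster judged the transition state central, with one bond quite advanced and the other still long.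

Now the calculation. The path has a single stage, and the saddle point has a single imaginary frequency of 503i cm-1. Take the pair of carbons that carries the methyl and tert-butyl groups. The optimised structure has C7-C1 measuring 2.32 Å at the transition state. The forecast of 2.45 Å for C7-C1 is 0.13 Å longer than the calculated value and counts as a hit. And the pair with the terminal carbon? There the saddle point shows C9-C8 measuring 1.98 Å. The forecast of 2.15 Å for C9-C8 is 0.17 Å longer than the calculated value. Set these beside the finished bonds: C7-C1 measuring 1.58 Å at the product end of the path and C9-C8 measuring 1.54 Å.

How far has each bond come? For that you need a definition: by bond order is meant the Wiberg bond order in the IAO basis, by charge the IAO charge, at B3LYP-D3(BJ)/def2-SVP. At the saddle point you find C7-C1 with a bond order of 0.32 at the transition state and C9-C8 with a bond order of 0.47. As for progress, C7-C1 has covered 34% of the way to its product bond order, and C9-C8 has covered 49% of the way to its product bond order. What does that come to for the pair? The two forming bonds have made 42% of their change in bond order on average. The blind forecast that the transition state would be central holds: the transition state is central.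

What about the bonds of the old ring and the alkene? The two nitrogen pairs stand at N10-N3 with a bond order of 1.59 at the transition state and N6-N4 with a bond order of 1.63. On one side of the ring you find C7-N10 with a bond order of 1.24 and N3-C9 with a bond order of 1.21, and on the other C7-N6 with a bond order of 1.22 and N4-C9 with a bond order of 1.18. The alkene contributes C1-C8 with a bond order of 1.45.

And the motion across the saddle point? Of the stretching of the two forming bonds in the imaginary mode, C9-C8 makes up 73%. Does anything pass between the partners? Charge does: partner A has taken up 0.16 e of charge at the transition state, and partner B has given up 0.16 e of charge at the transition state.

Now the energies. Unless something else is named, an energy here is an enthalpy at ωB97M-V/def2-TZVP on geometries from B3LYP-D3(BJ)/def2-SVP in the gas phase, and a barrier is counted from the complex of the two partners. Begin with the two ends of the path: the step has a reaction energy of -15.1 kcal/mol in enthalpy between the minima at the two ends of the path at ωB97M-V/def2-TZVP//B3LYP-D3(BJ)/def2-SVP in the gas phase. Next, what does it cost to bend the partners into shape, and what comes back? The 23.7 kcal/mol of electronic energy to distort partner A, the 13.7 kcal/mol of electronic energy to distort partner B and the electronic interaction energy of -23.7 kcal/mol between them add up to the barrier of 13.7 kcal/mol in electronic energy above the separated molecules at B3LYP-D3(BJ)/def2-SVP in the gas phase. Finally, the height of the climb from the complex: the calculation gives a barrier in enthalpy above the complex of the two partners at ωB97M-V/def2-TZVP//B3LYP-D3(BJ)/def2-SVP in the gas phase that comes to 23.4 kcal/mol. The blind forecast of 22.0 kcal/mol for the barrier in enthalpy above the complex of the two partners at ωB97M-V/def2-TZVP//B3LYP-D3(BJ)/def2-SVP in the gas phase lies 1.4 kcal/mol under the calculated value and counts as a hit.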